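Bonds to make in `N#CC[N:1]=[N+:4]=[N-:9].C[C:6]#[C:2]c1ccc(Cl)cc1>>C[c:6]1[n:1](CC#N)[n:4][n:9][c:2]1-c1ccc(Cl)cc1`: N1-C6 and N9-C2. No bond has to break outright. N1, N4 and N9 form the azide chain: N1 carries the cyanomethyl group, N4 is drawn with a positive charge and N9 with a negative one. C6 and C2 are the two carbons of the triple bond: C6 carries the methyl group, C2 the chlorophenyl ring. So the two ends of the chain reach across to the two alkyne carbons, N1 to C6 and N9 to C2, and the product has a five-membered ring of N1, N4, N9, C2 and C6, with both drawn charges gone. The step drawn here, read from left to right, is a 1,3-dipolar cycloaddition of an azide to an alkyne.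

The saddle point and the minima on both sides were optimised at B3LYP-D3(BJ)/def2-SVP, and every other level below is a single point on those structures. Open for me: how high is the barrier at the geometry's own level, what does each single point give for the same saddle point, and what reaction energy goes with each level? And how far is each barrier from the geometry's own value?

One convention for these notes: unless the sentence names something else, read every energy as electronic energy at B3LYP-D3(BJ)/def2-SVP in the gas phase and every barrier as measured from the separated molecules.

The level that found the structures gives the step a barrier of 15.0 kcal/mol at B3LYP-D3(BJ)/def2-SVP in the gas phase, in electronic energy, above the separated molecules. Now the single points, one name after another. On the same saddle point, the first entry is a barrier of 21.0 kcal/mol at B3LYP/6-31G(d)//B3LYP-D3(BJ)/def2-SVP in the gas phase, in electronic energy, above the separated molecules. Next comes a barrier of 15.4 kcal/mol at PBE0-D3(BJ)/def2-SVP//B3LYP-D3(BJ)/def2-SVP in the gas phase, in electronic energy, above the separated molecules. The step then carries a barrier of 20.7 kcal/mol at M06-2X/6-311+G(d,p)//B3LYP-D3(BJ)/def2-SVP in the gas phase, in electronic energy, above the separated molecules. Then there is a barrier of 20.6 kcal/mol at ωB97M-V/def2-TZVP//B3LYP-D3(BJ)/def2-SVP in the gas phase, in electronic energy, above the separated molecules. The run of names closes with a barrier of 23.1 kcal/mol at ωB97X-D/def2-TZVP//B3LYP-D3(BJ)/def2-SVP in the gas phase, in electronic energy, above the separated molecules.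

Now the reaction energies, in the same order of names. The level that found the structures gives a reaction energy of -72.8 kcal/mol at B3LYP-D3(BJ)/def2-SVP in the gas phase, in electronic energy, between the separate, relaxed molecules of the two sides. The first single point gives a reaction energy of -65.5 kcal/mol at B3LYP/6-31G(d)//B3LYP-D3(BJ)/def2-SVP in the gas phase, in electronic energy, between the separate, relaxed molecules of the two sides. Next comes a reaction energy of -81.9 kcal/mol at PBE0-D3(BJ)/def2-SVP//B3LYP-D3(BJ)/def2-SVP in the gas phase, in electronic energy, between the separate, relaxed molecules of the two sides. Then there is a reaction energy of -72.6 kcal/mol at M06-2X/6-311+G(d,p)//B3LYP-D3(BJ)/def2-SVP in the gas phase, in electronic energy, between the separate, relaxed molecules of the two sides. The fifth entry is a reaction energy of -73.1 kcal/mol at ωB97M-V/def2-TZVP//B3LYP-D3(BJ)/def2-SVP in the gas phase, in electronic energy, between the separate, relaxed molecules of the two sides. The run closes with a reaction energy of -71.7 kcal/mol at ωB97X-D/def2-TZVP//B3LYP-D3(BJ)/def2-SVP in the gas phase, in electronic energy, between the separate, relaxed molecules of the two sides.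

Last item: the gap between each single point and the barrier at the geometry's own level, same order again. From B3LYP-D3(BJ)/def2-SVP to B3LYP/6-31G(d)//B3LYP-D3(BJ)/def2-SVP the barrier, counted from the separated molecules, rises by 6.0 kcal/mol; both barriers are in electronic energy in the gas phase. Second in the run, from B3LYP-D3(BJ)/def2-SVP to PBE0-D3(BJ)/def2-SVP//B3LYP-D3(BJ)/def2-SVP the barrier, counted from the separated molecules, moves by 0.4 kcal/mol: the two values count as about the same; both barriers are in electronic energy in the gas phase. For the third name, from B3LYP-D3(BJ)/def2-SVP to M06-2X/6-311+G(d,p)//B3LYP-D3(BJ)/def2-SVP the barrier, counted from the separated molecules, rises by 5.7 kcal/mol; both barriers are in electronic energy in the gas phase. For the fourth, from B3LYP-D3(BJ)/def2-SVP to ωB97M-V/def2-TZVP//B3LYP-D3(BJ)/def2-SVP the barrier, counted from the separated molecules, rises by 5.6 kcal/mol; both barriers are in electronic energy in the gas phase. To close the run, from B3LYP-D3(BJ)/def2-SVP to ωB97X-D/def2-TZVP//B3LYP-D3(BJ)/def2-SVP the barrier, counted from the separated molecules, rises by 8.1 kcal/mol; both barriers are in electronic energy in the gas phase.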